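When sulfur binds the far end of the carbon-carbon triple bond, is the carbon-oxygen bond at the other end of the chain already gone? The reaction as drawn is `O=[S@@:6](c1ccccc1)[O:4][CH2:8][C:1]#[C:2]c1ccco1>>O=[S@@:6](c1ccccc1)(=[O:4])[C:2](c1ccco1)=[C:1]=[CH2:8]`. The step drawn here, read from left to right, is a [2,3] rearrangement of a propargyl sulfinate to an allenyl sulfone.

In the reactant, S6 is bonded to a phenyl group, to an oxygen atom through a double bond, and to O4 through a single bond. O4 is bonded to the methylene carbon C8, C8 to C1, and C1 by a triple bond to C2, which carries a furan ring. Reading across to the product, C2-S6 forms and C8-O4 breaks. The phenyl group and the second oxygen stay on S6, and the furan ring stays on C2. The drawing changes elsewhere as well: C1-C8 rises to a double bond, O4-S6 rises to a double bond, and C2-C1 passes from a triple to a double bond. S6, bonded to three atoms in the reactant, is bonded to four in the product.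

For what comes below, by bond order is meant the Wiberg bond order in the IAO basis, by charge the IAO charge, at B3LYP-D3(BJ)/def2-SVP. How far has each of the two bonds travelled at the saddle point? Where between reactant and product does that point lie? Does charge move onto C2 and O4 as S6 takes on its new bond? And what does the passage cost?

At the transition state the reacting atoms S6, O4, C8, C1 and C2 form a ring of five atoms. The optimised structure has lengths of 1.91 Å for C2-S6 and 1.62 Å for C8-O4 at the transition state. The ends of the path give the reference points, with a C8-O4 distance of 1.43 Å at the reactant end of the path and a C2-S6 distance of 1.84 Å at the product end of the path. The carbon-oxygen bond is still present at the saddle point, and the new bond stands beside it: the calculation finds C8-O4 with a bond order of 0.68 at the transition state and C2-S6 with a bond order of 0.63. Along the ring, the same structure holds C1-C8 with a bond order of 1.25, C2-C1 with a bond order of 1.92 and O4-S6 with a bond order of 0.87. Set against the two ends of the path, C2-S6 has covered 91% of the way to its product bond order, and C8-O4 has covered 29% of the way to its product bond order. C2-S6 is further along than C8-O4 at the transition state. On average the two forming and breaking bonds stand at 60% of their change in bond order at the transition state, and the two bonds have a synchronicity of 0.48 at the transition state. For the position on the path, this is a central transition state.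

What of the charges on the atoms that take part? The calculation places a charge of 1.23 e on S6 at the reactant end of the path and a charge of 1.71 e on S6 at the transition state. C2 shows a charge of -0.05 e on C2 at the reactant end of the path and a charge of -0.22 e on C2 at the transition state. O4, the atom that ends doubly bonded to sulfur, has a charge of -0.55 e on O4 at the reactant end of the path and a charge of -0.64 e on O4 at the transition state.

There remains the energy of the passage. Energies are given in electronic energy at ωB97M-V/def2-TZVP//B3LYP-D3(BJ)/def2-SVP in the gas phase and a barrier is counted from the reactant at its lowest located minimum, unless something else is named. The climb to the saddle point comes out as a barrier of 25.4 kcal/mol at ωB97M-V/def2-TZVP//B3LYP-D3(BJ)/def2-SVP in the gas phase, in electronic energy, above the reactant at its lowest located minimum. The step ends with a -10.8 kcal/mol reaction energy at ωB97M-V/def2-TZVP//B3LYP-D3(BJ)/def2-SVP in the gas phase, in electronic energy, between the reactant and the product, each at its lowest located minimum.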